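`CC(C)(C1CCC1)[C:8]#[CH:9].C[S:5][OH:3]>>CC(C)(C1CCC1)[C:8](=[CH2:9])[S@:5](C)=[O:3]`

`CC(C)(c1cccc(Cl)c1)[C:8]#[CH:9].C[S:5][OH:3]>>CC(C)(c1cccc(Cl)c1)[C:8](=[CH2:9])[S@@:5](C)=[O:3]`

The two reactions drawn here belong to one class: read from left to right, each is a syn addition of a sulfenic acid to an alkyne over five centres, giving the vinyl sulfoxide.

One swap separates the two drawings: the group on the quaternary carbon. The cyclobutyl member carries a saturated four-membered carbon ring there, joined through one ring carbon. The 3-chlorophenyl member carries a benzene ring there, with chlorine two ring bonds away from the attachment carbon. Everything else is shared. Each alkyne is terminal: C9 is the end carbon with its own hydrogen, and C8 is the inner alkyne carbon. C8 is bonded to the quaternary carbon, which also holds two methyl groups and the changed group. Note for later: the changed group sits on the atom next to C8, and none of its own atoms is a labelled reacting atom.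

The partner is the same sulfenic acid in both: a methyl group on S5, S5 bonded to O3, and O3 holding H3. Bond changes, for both reactions: C9-H3 forms, C8-S5 forms, O3-H3 breaks. The C9-C8 triple bond becomes a double bond. Each product is a vinyl sulfoxide: C8 holds S5, the quaternary carbon and the double bond to C9, which is now a methylene end. S5 keeps its methyl group and its oxygen, and the sulfur-oxygen link is drawn double in the product.

The zero of both barriers is the separated molecules; gaps of 1.0 kcal/mol or less are left uncalled; both kinds of energy are asked on one set of geometries, optimised at B3LYP-D3(BJ)/def2-SVP, with the harmonic frequencies from there; all barriers here come from one level, B3LYP-D3(BJ)/def2-SVP, in the gas phase; to get the zero-point-corrected energy, the harmonic vibrations' zero-point energy is added to the electronic energy.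

In electronic energy, the cyclobutyl member has a barrier of 8.4 kcal/mol and the 3-chlorophenyl member one of 3.2 kcal/mol: the two lie 5.2 kcal/mol apart, and the 3-chlorophenyl member has the lower barrier.

The cyclobutyl member comes to a barrier of 7.2 kcal/mol in the zero-point-corrected energy, the 3-chlorophenyl member to one of 2.1 kcal/mol: the two lie 5.1 kcal/mol apart, and the 3-chlorophenyl member has the lower barrier.

The barriers move by -1.2 kcal/mol for the cyclobutyl member and by -1.1 kcal/mol for the 3-chlorophenyl member between electronic energy and the zero-point-corrected energy; the gap, the 3-chlorophenyl member's barrier less the cyclobutyl member's, goes from -5.2 kcal/mol to -5.1 kcal/mol: a move of 0.1 kcal/mol.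

Among 208 counted pairs that 166 reactions of the class form, barriers move by 1.3 kcal/mol in the median, gaps by 0.2 kcal/mol, each taken without its sign; in eight of ten pairs the gap moves by 0.4 kcal/mol at most; 96 of the pairs have a gap that is called in electronic energy: in the zero-point-corrected energy the order is kept in 91 of these, turned round in none and too close to call in 5; this pair is one of those counted.

As for a further pair of this class, the gap in electronic energy stands for the gap in the zero-point-corrected energy, give or take 0.4 kcal/mol in eight cases of ten; against a gap's 0.2 kcal/mol, a barrier's own median move is 1.3 kcal/mol: twice as much or more; how true the harmonic treatment is lies outside these numbers.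

The gap of this pair moves by 0.1 kcal/mol, which lies within the 0.4 kcal/mol of eight in ten; the 3-chlorophenyl member has the lower barrier in electronic energy and in the zero-point-corrected energy alike: the order holds.

How often such an estimate holds was counted on some computed cases of the class; for further cases it may hold less often.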